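At the reactant end of the path stands `COC(OC)[CH2:8][C:2][O:5]C`. Trust only what the drawing shows, and count the bonds atom by atom. C2 has two neighbours, C8 and O5, and it carries no hydrogen. O5 links C2 to a methyl group. C8 holds H8 and one further hydrogen, and it is joined to a carbon that bears two methoxy groups. The other end of the path is drawn as `COC(OC)/[CH:8]=[CH:2]\[O:5]C`. The step drawn here, read from left to right, is a 1,2-shift of hydrogen in a singlet carbene.

Now lay the two drawings side by side. On the right the former H8 is bonded to C2, so the H8-C2 bond forms and the H8-C8 bond breaks. C8-C2 rises to a double bond in the same step. O5 stays attached to C2 on both sides of the arrow, and the carbon with the two methoxy groups stays attached to C8.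

Two things remain open, and the drawings cannot settle them: how high the path climbs, and where on it the highest point lies. For that the calculation has to speak, on these terms: the level is B3LYP-D3(BJ)/def2-SVP in the gas phase, the energies are given in electronic energy and a barrier is counted from the minimum at the reactant end of the path, unless something else is named. The bond orders are of Wiberg's kind, in the IAO basis. The path has a single stage.

Take H8 between its two carbons. What are its distances to C2 and C8, and what bond orders go with them? The point at 49% of the stretch of the path in which the bonds change has an electronic energy at B3LYP-D3(BJ)/def2-SVP in the gas phase of 22.5 kcal/mol above the minimum at the reactant end of the path, with 1.36 Å for H8-C2 (bond order 0.39), 1.30 Å for H8-C8 (0.51).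

Where, then, does the transition state lie? The transition state comes at 52% of the stretch of the path in which the bonds change.

And what does the measure by bond order say of that same structure? The two forming and breaking bonds have made 48% of their change in bond order at the transition state, on average: by that measure (under 40% early, over 60% late) it is central; where it lies on the way, in per cent of the stretch, is another measure.

How high is this transition state, and does one functional alone have to be believed? The climb comes out as a barrier of 22.7 kcal/mol above the minimum at the reactant end of the path, in electronic energy at B3LYP-D3(BJ)/def2-SVP in the gas phase. Beside it stands a barrier of 24.2 kcal/mol above the minimum at the reactant end of the path, in electronic energy at ωB97M-V/def2-TZVP//B3LYP-D3(BJ)/def2-SVP in the gas phase.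

Back to H8 once more, on the other side of the crest. What remains of H8-C8, and what has H8-C2 become? The point at 90% of the stretch of the path in which the bonds change has an electronic energy at B3LYP-D3(BJ)/def2-SVP in the gas phase of 1.9 kcal/mol below the minimum at the reactant end of the path, with 1.15 Å for H8-C2 (bond order 0.85), 1.68 Å for H8-C8 (0.08).

From the point at 90% of that stretch the energy has 47.8 kcal/mol yet to fall to the minimum at the product end of the path. The calculation finds a reaction energy of -49.7 kcal/mol between the minima at the two ends of the path, in electronic energy at B3LYP-D3(BJ)/def2-SVP in the gas phase.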